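Look at what sits on the reacting atoms in `CC/[C:7](=[N:5]\C)[N-:3][N+:1]#[C:9]c1ccccc1>>CC[c:7]1[n:5](C)[c:9](-c2ccccc2)[n:1][n:3]1`: C9 carries a phenyl group, N5 carries a methyl group, and C7, the carbon next to N5, carries an ethyl group. As drawn, from left to right, this step is a ring closure of an N-imidoyl nitrile imine to a 4H-1,2,4-triazole. The product ring has five atoms. Which bond has to form? C9-N5, the new bond that closes the ring. Elsewhere the drawing changes too: C7-N5 drops to a single bond, C9-N1 drops to a double bond and N3-C7 rises to a double bond. That leaves you with three questions for the transition state. How close have C9 and N5 come, how far have the other bonds moved, and how high is the climb?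

Charges are IAO charges and bond orders are Wiberg bond orders in the IAO basis, at B3LYP-D3(BJ)/def2-SVP. Take the distance first. The saddle point has a C9-N5 distance of 2.50 Å at the transition state, and the product has a C9-N5 distance of 1.38 Å at the product end of the path. How far along is the new bond? C9-N5 stands at 11% of its change in bond order at the transition state, with a bond order of 0.17 for C9-N5. And its neighbours? The optimised saddle point shows a bond order of 1.72 for C7-N5, a bond order of 1.14 for N3-C7 and a bond order of 2.20 for C9-N1. Where on the path does that put you? This is an early transition state, and the path runs in one stage.

What happens to the charges on the two atoms that meet? The reactant has a charge of -0.36 e on N5 at the reactant end of the path and a charge of 0.08 e on C9. The transition state has a charge of -0.34 e on N5 at the transition state and a charge of 0.14 e on C9.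

Now the energies: the level is ωB97M-V/def2-TZVP//B3LYP-D3(BJ)/def2-SVP in the gas phase, the energies are given in electronic energy with zero-point energy and a barrier is counted from the reactant at its lowest located minimum, unless something else is named. How high is the climb? You are looking at a barrier that comes to 3.2 kcal/mol in electronic energy with zero-point energy above the reactant at its lowest located minimum at ωB97M-V/def2-TZVP//B3LYP-D3(BJ)/def2-SVP in the gas phase. And where does the step end? The calculation closes it with a -61.2 kcal/mol reaction energy in electronic energy with zero-point energy between the reactant and the product, each at its lowest located minimum at ωB97M-V/def2-TZVP//B3LYP-D3(BJ)/def2-SVP in the gas phase.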